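What was there to see before any calculation? The forecaster had the drawn structures and the list of bonds that change, and it had no number from the calculation. The reaction as drawn is `C([O-:1])([C@@H](CNC(=O)Cc1c[nH]c2ccccc12)N)=O.[CH2:5](C=C)[Br:6]>>c1cccc2c1[nH]cc2CC(=O)NC[C@@H](N)C([O:1][CH2:5]C=C)=O.[Br-:6]`. The drawing shows a displacement of halide from an alkyl halide by a carboxylate. In the drawing, O1 is an oxygen of the carboxylate of the substrate, and C5 is the methylene carbon of the allyl bromide, bonded to Br6. O1-C5 forms and C5-Br6 breaks. The substrate also carries an amine and an amide. What has to be known? Two things: the height of the barrier, and the lengths of these two bonds at the transition state.

The forecaster reasoned that a carboxylate should be a moderate nucleophile with its charge shared over two oxygens. It thought that the amide hydrogen would reach back to the carboxylate and raise the barrier somewhat. The forecaster argued that the neighbouring vinyl group should lower the barrier through overlap of its pi system with the changing bonds at C5. Bromide was expected to be a good leaving group. The forecaster judged the barrier by weighing the moderate nucleophile against the help from the vinyl group. It reasoned that turning a bare carboxylate into a neutral ester should release energy. It expected a somewhat early transition state, with the forming bond fairly long and the breaking bond moderately stretched.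

How high, then, is the barrier? Behind both energies and geometries stands OrbMol v2 (a neural network potential). Barriers start from the complex of the two partners, in gas-phase electronic energy, except where stated. The calculation arrives at a barrier that comes to 13.4 kcal/mol. The blind forecast of 14.0 kcal/mol for the barrier lay 0.6 kcal/mol too high. The path started from one starting conformer.

Next, what does the saddle point look like? GFN2-xTB gave charges and Wiberg bond orders. The optimised structure has O1-C5 with a bond order of 0.25 in the transition state, alongside C5-Br6 with a bond order of 0.49. Does charge shift between the two reactants? The substrate has given up charge at the transition state, and the allyl bromide has taken up charge at the transition state. How straight is the line through the reacting carbon? The geometry shows an angle O1-C5-Br6 of 160° at the transition state.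

That leaves the distances. For the leaving bromide, the computation gives a C5-Br6 distance of 2.00 Å at the reactant end of the path and a C5-Br6 distance of 2.45 Å in the transition structure. The guess of 2.33 Å for C5-Br6 proved 0.12 Å too short. For the oxygen, the computed structures give O1-C5 at 1.45 Å in the path's last minimum and an O1-C5 distance of 2.13 Å at the saddle. The forecast of 2.05 Å for O1-C5 turned out 0.08 Å too short. The potential mimics ωB97M-V with def2-TZVPD.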